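At the reactant end of the path the molecule is a closed four-membered ring: `Fc1ccccc1[C@@H:2]1[CH2:1][C:4](C(F)(F)F)=[N:3]1`. The ring atoms are C1, C2, N3 and C4. C1 is a methylene carbon, bonded to C2 and C4. C2 carries one hydrogen and the fluorophenyl group, is bonded to C1 and N3, and is a stereocentre. C4 carries the trifluoromethyl group and is joined to N3 by the one double bond of the ring.

The change as drawn is `Fc1ccccc1[C@@H:2]1[CH2:1][C:4](C(F)(F)F)=[N:3]1>>Fc1ccccc1/[CH:2]=[N:3]\[C:4](C(F)(F)F)=[CH2:1]`. As drawn, from left to right, this step is a four-electron ring opening of a 1-azetine.

Across the arrow, C1-C2 breaks and the ring is gone. The atoms on the two sides are the same, and the formal charges are zero on both. C1-C4 rises to a double bond. N3-C2 rises to a double bond. C4-N3 drops to a single bond. The open chain runs from the fluorophenyl group through C2, N3 and C4 to C1, which is now a terminal methylene. The fluorophenyl group stays on C2, and the trifluoromethyl group stays on C4. The stereocentre at C2 has gone from the open chain.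

The level is B3LYP-D3(BJ)/def2-SVP in the gas phase and the energies are given in electronic energy, unless something else is named; a barrier is counted from the minimum at the reactant end of the path. The bond orders are of Wiberg's kind, in the IAO basis.

The ring bond that has to go joins the methylene carbon to the carbon bearing the fluorophenyl group. Look at that bond, C1-C2, near the start of the stretch: 4% into the stretch of the path in which the bonds change, the electronic energy at B3LYP-D3(BJ)/def2-SVP in the gas phase stands at 13.0 kcal/mol above the minimum at the reactant end of the path; C1-C2 is 1.74 Å long (bond order 0.91).

Where does the transition state lie? The transition state comes at 45% of the stretch of the path in which the bonds change.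

How long is C1-C2 at that place? 45% into the stretch of the path in which the bonds change, the electronic energy at B3LYP-D3(BJ)/def2-SVP in the gas phase stands at 34.5 kcal/mol above the minimum at the reactant end of the path; C1-C2 is 2.15 Å long (bond order 0.53).

How far has the bond change come at the transition state? Judged by how far the bond change has come at the transition state, 48% (under 40% early, over 60% late), the transition state is central; the per cent of the stretch says where it lies on the way, which is another measure.

How high is the transition state? The calculation gives a 34.5 kcal/mol barrier in electronic energy above the minimum at the reactant end of the path at B3LYP-D3(BJ)/def2-SVP in the gas phase. Beside it stands a 39.7 kcal/mol barrier in electronic energy above the minimum at the reactant end of the path at ωB97M-V/def2-TZVP//B3LYP-D3(BJ)/def2-SVP in the gas phase. The path runs in one stage.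

Where along the stretch is C1-C2 half changed? C1-C2 is half changed at 46% of the stretch of the path in which the bonds change.

Look again at C1-C2, towards the close of the stretch, where the atoms C2 and C1 are the ones to watch: 95% into the stretch of the path in which the bonds change, the electronic energy at B3LYP-D3(BJ)/def2-SVP in the gas phase stands at 10.5 kcal/mol above the minimum at the reactant end of the path; C1-C2 is 2.58 Å long (bond order 0.10).

At 95% of that stretch the path is not yet at its end: the energy there lies 18.8 kcal/mol above the minimum at the product end of the path. The step has a reaction energy in electronic energy between the minima at the two ends of the path at B3LYP-D3(BJ)/def2-SVP in the gas phase that comes to -8.3 kcal/mol.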